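In `CC(C)[C:1]1=[CH:6]CCC1` an isopropyl group sits on C1 of the cyclopentene double bond. In `[CH:6]1=[C:1](c2ncco2)CCC1` an oxazol-2-yl group sits on that same atom, joined through the ring carbon between oxygen and nitrogen. C6, the other alkene carbon, carries a hydrogen in both. The partner is `[CH:3]#[N+:9][S-:4]`, a chain of three atoms with C3 at one end, N9 in the middle and S4 at the other end. Two bonds form: C3-C6 and S4-C1. The one change therefore stands directly on an atom that gains a bond, and C1 ends up quaternary in the product.

What should that group do to the barrier? The forecaster reasoned that the three-atom partner should add best to an alkene whose empty orbital sat low. It thought the isopropyl group would push electron density into the double bond and would hinder the sulfur nearing C1. The forecaster argued that the oxazol-2-yl group would draw electron density away through its ring heteroatoms and would stabilise whatever partial radical or positive character built at C1. It judged that the flat ring would demand less room at C1. The forecaster concluded that the oxazol-2-yl member would have the lower barrier, and it expected the price of lost conjugation to offset part of the gain.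

What follows is electronic energy at ωB97M-V/def2-TZVP on geometries from B3LYP-D3(BJ)/def2-SVP in the gas phase wherever nothing else is named, with each barrier counted from the separated molecules. The blind forecast that the oxazol-2-yl member would have the lower barrier holds: the barrier in electronic energy above the separated molecules at ωB97M-V/def2-TZVP//B3LYP-D3(BJ)/def2-SVP in the gas phase for the isopropyl member, 9.5 kcal/mol, is higher than that for the oxazol-2-yl member, 8.4 kcal/mol. As for the margin, the blind forecast of 2.5 kcal/mol for the gap by which the oxazol-2-yl member would lie below the other, both barriers taken in electronic energy above the separated molecules at ωB97M-V/def2-TZVP//B3LYP-D3(BJ)/def2-SVP in the gas phase, came out 1.4 kcal/mol too large, which counts as a hit.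

Stated as a difference, the barrier in electronic energy above the separated molecules at ωB97M-V/def2-TZVP//B3LYP-D3(BJ)/def2-SVP in the gas phase of the oxazol-2-yl member lies 1.1 kcal/mol below that of the isopropyl member.

The group stands on C1. How far have S4-C1 and C3-C6 come at the transition state? By bond order is meant the Wiberg bond order in the IAO basis, at B3LYP-D3(BJ)/def2-SVP. The two members are about the same in the mean share of their change in bond order that the two forming bonds have made, the share of its change in bond order that C3-C6 has made and the share of its change in bond order that S4-C1 has made, all at the transition state.

How evenly do the two forming bonds change? The synchronicity at the transition state of the oxazol-2-yl member, 0.72, is smaller than that at the transition state of the isopropyl member, 0.80.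

Where on the path do the saddle points stand? The transition state is early in both members.

And where does the step end? The reaction energy in electronic energy between the separate, relaxed molecules of the two sides at ωB97M-V/def2-TZVP//B3LYP-D3(BJ)/def2-SVP in the gas phase for the isopropyl member, -53.9 kcal/mol, is lower than that for the oxazol-2-yl member, -51.4 kcal/mol.

What of the method behind the geometries? The barrier in electronic energy above the separated molecules at B3LYP-D3(BJ)/def2-SVP in the gas phase for the isopropyl member, 3.8 kcal/mol, is higher than that for the oxazol-2-yl member, 2.3 kcal/mol.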